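What the forecaster had in front of it in this case were the structures, the bonds that change, the level, the medium and the question asked. What it did not have was any number of the calculation: lengths, energies, bond orders and the course of the path were closed to it. The step is drawn as `C[C:6](C)=[N+:8](c1ccccc1Cl)[BH3-:5]>>C[CH:6](C)[N:8](c1ccccc1Cl)[BH2:5]`. The step drawn here, read from left to right, is a hydride shift from boron to carbon in the Lewis adduct of a borane and an imine. The step starts from the Lewis adduct of the borane and the imine, and the B-N bond stays; this calculation treats that adduct alone, in the gas phase.

Reading the drawing from the left, B5 carries three hydrogens, one of them H5, and a formal negative charge, and it is bound to N8, which carries a formal positive charge. N8 also bears a chlorophenyl ring, with the chlorine ortho to the nitrogen, and a double bond to C6, and C6 bears two methyl groups. On the right, the former H5 stands on C6, N8 is neutral, and B5 keeps its bond to N8 with two hydrogens left on it. H5-C6 forms, B5-H5 breaks, and C6-N8 drops to a single bond.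

The forecaster reasoned that the hydride would have to bridge boron and carbon while the boron-nitrogen bond stayed intact. It reasoned that the angle at the migrating hydrogen would be far from linear, and that this would raise the barrier. The forecaster argued that the negative formal charge on boron would let the hydride leave readily. The two methyl groups on C6 were expected to make that carbon a somewhat weaker hydride acceptor. The aryl group on nitrogen was expected to withdraw electrons and to lower the barrier slightly. The forecaster expected a strong driving force from charge neutralisation, the new carbon-hydrogen bond and a boron-nitrogen pi interaction. The forecaster judged the barrier by setting the awkward geometry against that driving force. It expected a central transition state with B5-H5 stretched and H5-C6 within bonding distance.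

The calculation locates a saddle point with a single imaginary frequency of 285i cm-1. The path runs in two stages through a single transition state, with no minimum between them. The migrating hydrogen begins on boron, with B5-H5 at 1.23 Å at the reactant end of the path. On reaching the transition state the structure has B5-H5 at 1.25 Å at the transition state. The forecast of 1.35 Å for B5-H5 is 0.10 Å longer than the calculated value and counts as a hit. On the carbon side the optimised structure has H5-C6 at 1.99 Å. The forecast of 1.45 Å for H5-C6 is 0.54 Å shorter than the calculated value. The finished product has H5-C6 at 1.10 Å at the product end of the path.

How high does the path climb on the way to that structure? Unless something else is named, an energy here is a free energy (harmonic, 1 atm) at ωB97M-V/def2-TZVP on geometries from B3LYP-D3(BJ)/def2-SVP in the gas phase, and a barrier is counted from the minimum at the reactant end of the path. In the calculation, with the saddle point and the minima on both sides kept as optimised at B3LYP-D3(BJ)/def2-SVP, the barrier in free energy (harmonic, 1 atm) above the minimum at the reactant end of the path in the gas phase comes to 25.2 kcal/mol at B3LYP-D3(BJ)/def2-SVP, 25.6 kcal/mol at B3LYP/6-31G(d), 25.6 kcal/mol at ωB97X-D/def2-SVP, 25.9 kcal/mol at ωB97X-D/def2-TZVP and 25.4 kcal/mol at ωB97M-V/def2-TZVP. The blind forecast of 17.0 kcal/mol for the barrier in free energy (harmonic, 1 atm) above the minimum at the reactant end of the path at ωB97M-V/def2-TZVP//B3LYP-D3(BJ)/def2-SVP in the gas phase lies 8.4 kcal/mol under the calculated value. Over the whole step the calculation has a reaction energy of -20.6 kcal/mol in free energy (harmonic, 1 atm) between the minima at the two ends of the path at ωB97M-V/def2-TZVP//B3LYP-D3(BJ)/def2-SVP in the gas phase.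

The remaining question is the look of the transition state. The charges are IAO charges and the bond orders are of Wiberg's kind, in the IAO basis, at B3LYP-D3(BJ)/def2-SVP. For boron the charges are B5 with a charge of -0.37 e at the reactant end of the path and B5 with a charge of -0.28 e at the transition state. For carbon they are C6 with a charge of 0.24 e at the reactant end of the path and C6 with a charge of 0.33 e at the transition state. The hydrogen in transit has H5 with a charge of -0.03 e at the reactant end of the path and H5 with a charge of 0.00 e at the transition state. The two bonds of the transfer show H5-C6 with a bond order of 0.09 and B5-H5 with a bond order of 0.82. Beside them stand C6-N8 with a bond order of 1.37 and B5-N8 with a bond order of 0.70. H5-C6 makes up 99% of the stretching of the two forming and breaking bonds in the imaginary mode, and B5-H5 makes up 1% of the stretching of the two forming and breaking bonds in the imaginary mode. As a measure of progress, H5-C6 stands at 7% of its change in bond order at the transition state, and B5-H5 stands at 14% of its change in bond order. On average the two forming and breaking bonds stand at 11% of their change in bond order. The blind forecast that the transition state would be central does not hold: this is an early transition state.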